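`C/[N:6]=[N+:8](\C)[N-:9]C(=O)C(F)(F)F.Br[C:2]#[CH:4]>>C[N:6]1[N:8](C)[N:9](C(=O)C(F)(F)F)[CH:4]=[C:2]1Br`

`CC[N-:9]/[N+:8](C)=[N:6]/C.Br[C:2]#[CH:4]>>CC[N:9]1[N:8](C)[N:6](C)[C:2](Br)=[CH:4]1`

The two reactions shown share their class: either one, taken from left to right as drawn, is a 1,3-dipolar cycloaddition of an azimine to an alkyne.

The single change between the two structures lies on N9: the trifluoroacetyl member has a trifluoroacetyl group there, bonded through its carbonyl carbon, and the ethyl member has an ethyl group, bonded through its methylene carbon. On the left-hand side of each reaction stand two molecules. One is the azimine, an open chain of three nitrogens, N6, N8 and N9, with a methyl group on N6 and another on N8, a double bond N6-N8, a formal positive charge on N8 and a formal negative charge on N9. The other is the alkyne, with bromine on C2 and hydrogen on C4. On the right-hand side of each stands one molecule, a ring of five atoms, N6, N8, N9, C4 and C2, with no formal charge. Two bonds form, N6-C2 and N9-C4, and they close this ring. N6-N8 drops to a single bond, and the triple bond C2-C4 is a double bond on the right-hand side. Between no pair of atoms is a bond gone. The varied group stands directly on an atom whose bonds change: N9, the end nitrogen of the chain on the left-hand side and the ring nitrogen bonded to C4 on the right-hand side.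

At neither level is a structure relaxed again: reactants and products stand as optimised at B3LYP-D3(BJ)/def2-SVP; two reaction energies within 1.0 kcal/mol of each other are too close to call; otherwise the more negative one is named as the lower; both reaction energies are defined alike: the difference between the separate, relaxed molecules of the two sides, with the left-hand side subtracted; what is compared throughout is the electronic reaction energy in the gas phase. At B3LYP/def2-SVP the reaction energy of the trifluoroacetyl member is -61.0 kcal/mol and that of the ethyl member -52.1 kcal/mol: the trifluoroacetyl member is lower in reaction energy by 8.9 kcal/mol. The reaction energies at B3LYP-D3(BJ)/def2-SVP are -69.0 kcal/mol (the trifluoroacetyl member) and -60.1 kcal/mol (the ethyl member); the trifluoroacetyl member's reaction energy is the lower of the two, by 8.9 kcal/mol. The difference, the ethyl member's reaction energy less the trifluoroacetyl member's, is what a formal exchange would cost or give: the ethyl member's reaction forwards together with the trifluoroacetyl member's backwards. The shifts from B3LYP/def2-SVP to B3LYP-D3(BJ)/def2-SVP are -8.0 kcal/mol (the trifluoroacetyl member) and -8.0 kcal/mol (the ethyl member): the difference stays at +8.9 kcal/mol, the same to the tenth. The count for this class covers 570 pairs built from 377 reactions: signs aside, the median is 8.0 kcal/mol for a reaction energy's shift and 0.4 kcal/mol for a difference's change, and 0.9 kcal/mol bounds the change in eight pairs out of ten; 460 pairs can be ranked at B3LYP/def2-SVP, and at B3LYP-D3(BJ)/def2-SVP the ranking is unchanged in 424, reversed in none and lost, as too close, in 36; this pair was itself counted. For a pair of the class that was not counted, estimate the difference at B3LYP-D3(BJ)/def2-SVP by the one at B3LYP/def2-SVP; eight times out of ten the two lie within 0.9 kcal/mol; the ranking is kept in 424 of 460 ranked pairs; single reaction energies are shifted at least twice as much, 8.0 kcal/mol against 0.4 kcal/mol in the median; the accuracy of either level is not what these counts test. In this pair the difference is the same to the tenth at both settings, within the rule's 0.9 kcal/mol; at B3LYP/def2-SVP as at B3LYP-D3(BJ)/def2-SVP, the lower reaction energy belongs to the trifluoroacetyl member.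

How often such an estimate holds was counted on some computed cases of the class; for further cases it may hold less often.

With the geometries unchanged, a better level, ωB97M-V/def2-TZVP, gives reaction energies of -66.3 kcal/mol for the trifluoroacetyl member and -59.7 kcal/mol for the ethyl member.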